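`CN(C)C(=O)[C:4]1=[CH:8][C@H:2]2[O:10][C:3](=O)[C@:6]1(C(F)(F)F)[CH:9]=[CH:5]2`

Two bonds have to break and none has to be made between atoms that start apart: C6-C3 and C2-O10 in `CN(C)C(=O)[C:4]1=[CH:8][C@H:2]2[O:10][C:3](=O)[C@:6]1(C(F)(F)F)[CH:9]=[CH:5]2>>O=[C:3]=[O:10].CN(C)C(=O)[c:4]1[c:6](C(F)(F)F)[cH:9][cH:5][cH:2][cH:8]1`.

As drawn, from left to right, this step is a retro-Diels-Alder loss of carbon dioxide from the bicyclic adduct of a 2-pyrone and an alkyne.

The reactant, `CN(C)C(=O)[C:4]1=[CH:8][C@@H:2]2[CH:5]=[CH:9][C@@:6]1(C(F)(F)F)[C:3](=O)[O:10]2`, is a bicycle with C2 and C6 as its bridgeheads, and three bridges of two atoms each run between them. One bridge is the double bond C4-C8, with C8 attached to C2 and C4 attached to C6. Another is the double bond C9-C5, with C5 attached to C2 and C9 attached to C6. The remaining bridge is the lactone link, with O10 on C2 and C3 on C6, and C3 carries a carbonyl oxygen beside O10. C2 bears one hydrogen, as do C8, C9 and C5. C6 bears the trifluoromethyl group and C4 bears the dimethylamide group.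

Breaking C6-C3 and C2-O10 takes out the whole lactone bridge as one piece of three atoms. O10-C3 rises to a double bond, and C3 with its two oxygens is the carbon dioxide, `O=C=O`. The new ring system in `CN(C)C(=O)[c:4]1[cH:8][cH:2][cH:5][cH:9][c:6]1C(F)(F)F` is a benzene ring made of the six carbons of the old carbocycle. C2 and C6 are now ring carbons with three neighbours each, C2 bearing its hydrogen and C6 its trifluoromethyl group, ortho to the dimethylamide group on C4.

Geometries from B3LYP-D3(BJ)/def2-SVP; on them electronic energies in the gas phase, barriers from the reactant at its lowest located minimum.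

The barrier of this step: 14.7 kcal/mol at B3LYP/def2-SVP; 13.8 kcal/mol at B3LYP-D3(BJ)/def2-SVP; the move, -0.9 kcal/mol.

That move has a median of -0.4 kcal/mol in its class (357 steps computed alike) and runs from -0.7 kcal/mol to -0.1 kcal/mol in eight of ten: this step lies under the lower end of that span.

The barrier at B3LYP-D3(BJ)/def2-SVP of a next step computed alike is estimated by its barrier at B3LYP/def2-SVP with the class's median added, give or take 0.3 kcal/mol: of the steps counted, eight of ten or more bear that out.

With nothing added this step's barriers at B3LYP/def2-SVP and at B3LYP-D3(BJ)/def2-SVP lie 0.9 kcal/mol apart; once the median is added the distance is 0.5 kcal/mol (the sum: 14.3 kcal/mol): outside the allowance.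

This step belongs to the 357 steps counted.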